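`N#Cc1ccc([C:7]2=[CH:5][C@@H:6]3[CH:8]=[CH:9][C@H:4]2[CH2:3][CH2:1]3)cc1`

How high is the barrier of this step, and how much does its value depend on the kind of calculation behind it?

Let us start with what the drawing shows at the reacting atoms. C4 and C6 are the two bridgeheads, each a carbon with one hydrogen, and each is bonded to one end of a saturated bridge of two methylene carbons, C3 on C4 and C1 on C6. Next to C4 stands C7, a carbon of a double bond, and C7 carries a benzene ring with a cyano group para to the point of attachment. The other end of that double bond, C5, bears one hydrogen and is bonded to C6.

As drawn, the reaction is `N#Cc1ccc([C:7]2=[CH:5][C@@H:6]3[CH:8]=[CH:9][C@H:4]2[CH2:3][CH2:1]3)cc1>>N#Cc1ccc(-[c:7]2[cH:5][cH:6][cH:8][cH:9][cH:4]2)cc1.[CH2:3]=[CH2:1]`.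

As drawn, from left to right, this step is a retro-Diels-Alder loss of an alkene from a bicyclooctadiene to an arene.

The reactant is a bicyclic skeleton of eight carbons in which three two-carbon bridges link C4 and C6: C7 and C5, C9 and C8, and C3 and C1. The other unsaturated bridge, C9 and C8, has one hydrogen on each carbon. Two bonds break, C6-C1 and C4-C3. C3-C1 rises to a double bond, and those two methylene carbons depart as ethene, the second product. The new ring is a benzene ring of C4, C7, C5, C6, C8 and C9, in which C4 and C6 each bear one hydrogen and two ring neighbours, and the aryl link at C7 now joins two benzene rings.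

Gas phase, electronic energies, barriers from the reactant at its lowest located minimum; the geometries come from B3LYP-D3(BJ)/def2-SVP.

The barrier of this step: 32.5 kcal/mol at M06-2X/def2-TZVP; 35.6 kcal/mol at ωB97M-V/def2-TZVP; the move, +3.1 kcal/mol.

Over 124 steps of the class, computed alike, that change has a median of +3.2 kcal/mol; its middle eight tenths run from +2.9 kcal/mol to +3.5 kcal/mol: this step lies inside that span.

For a next step of this class computed alike, add the class's median to its barrier at M06-2X/def2-TZVP and allow 0.3 kcal/mol either way for the barrier at ωB97M-V/def2-TZVP: eight of ten or more of the counted steps lay inside.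

Left as it stands, this step's 32.5 kcal/mol at M06-2X/def2-TZVP lies 3.1 kcal/mol from its barrier at ωB97M-V/def2-TZVP; with the median added the sum reads 35.7 kcal/mol and misses by 0.1 kcal/mol: within the allowance.

This step is itself among the 124 steps counted.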